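`Br[C:2]#[N+:4][O-:6].COC(=O)[C:5]#[N:1]`

Which bonds have to be made, and which broken? Find C2-N1 and O6-C5 in `Br[C:2]#[N+:4][O-:6].COC(=O)[C:5]#[N:1]>>COC(=O)[c:5]1[o:6][n:4][c:2](Br)[n:1]1`. As drawn, from left to right, this step is a 1,3-dipolar cycloaddition of a nitrile oxide to a cyano group.

What are the two molecules? The left-hand one has bromine on C2, and C2 is triple-bonded to N4. N4 bears the positive formal charge and is joined to O6, which bears the negative one. The right-hand one is a methyl ester whose carbonyl carbon carries the cyano group, with C5 triple-bonded to N1. Now, what is made? Two bonds form: C2-N1 joins the bromine-bearing carbon to the cyano nitrogen, and O6-C5 joins the oxygen to the cyano carbon. And what is broken? You will find no bond that breaks outright. C2-N4 and N1-C5 are triple bonds in the reactants and double bonds in a Kekulé drawing of the product. What do you end up with? You get a five-membered ring of O6, N4, C2, N1 and C5 with no formal charges, bearing bromine on C2 and the ester group on C5.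

The level is B3LYP-D3(BJ)/def2-SVP throughout, and the kind of energy is electronic; the geometries are those optimised in the gas phase, and a solvent model enters by single-point energies on them; as its zero a barrier has the separated molecules. For this step a barrier of 7.4 kcal/mol in the gas phase stands beside one of 10.3 kcal/mol in a conductor-like polarizable continuum model of acetonitrile, and the shift is +2.9 kcal/mol. Taking the 66 counted steps of the class together, eight of ten shifts lie from +2.7 kcal/mol to +5.1 kcal/mol, around a median of +3.7 kcal/mol; this step belongs to those counted and lies within that span. Where a further step of this class comes in, to get the barrier in the conductor-like model of acetonitrile, add 3.7 kcal/mol to the one in the gas phase; the margin on that is 1.4 kcal/mol, the farthest that the span runs from its median; what the margin covers is the shift's spread among the counted steps, not a model's error. Worked through for this step, 7.4 kcal/mol plus 3.7 kcal/mol equals 11.1 kcal/mol; computed in the conductor-like model of acetonitrile, the barrier is 10.3 kcal/mol; the two lie 0.8 kcal/mol apart, inside the margin; with nothing added the gap would be 2.9 kcal/mol.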